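B: How high is the pass that this molecule has to cross?

A: Start from the drawing: `C[C:5](=[S:2])[O:6][c:4]1cccc(-c2cccc(F)c2)c1>>C[C:5]([S:2][c:4]1cccc(-c2cccc(F)c2)c1)=[O:6]`. As drawn, from left to right, this step is a 1,3 shift of an aryl group from oxygen to sulfur in O-aryl thiono compounds.

B: Which bonds have to change?

A: C4-S2 forms and C4-O6 breaks. At C5, the C5-S2 bond drops to a single bond and O6-C5 rises to a double bond.

B: What sits on the reacting atoms?

A: C5 carries a methyl group besides O6 and S2. C4 is a carbon of a benzene ring, and the position meta to C4 bears a second ring with a fluorine on it.

B: What does the saddle point look like? How long are the two bonds at C4 there?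

A: The optimised structure has 2.30 Å for C4-S2 and 1.87 Å for C4-O6 at the transition state.

B: And at the two ends of the path?

A: The calculation has a C4-O6 distance of 1.39 Å at the reactant end of the path and a C4-S2 distance of 1.78 Å at the product end of the path.

B: Which of the two bonds at C4 has come further at the saddle point?

A: The charges are IAO charges and the bond orders are of Wiberg's kind, in the IAO basis, at B3LYP-D3(BJ)/def2-SVP. C4-S2 has made 52% of its change in bond order at the transition state, and C4-O6 has made 55% of its change in bond order. At the transition state, C4-O6 and C4-S2 are about equally far along.

B: What is the state of the two bonds at C5 at that point?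

A: The computed structure has O6-C5 with a bond order of 1.49 at the transition state and C5-S2 with a bond order of 1.38.

B: Does S2 give up electrons on its way to C4, and does O6 take them up?

A: S2 bears a charge of -0.14 e on S2 at the reactant end of the path and a charge of -0.04 e on S2 at the transition state. For the atom that leaves C4, the values are a charge of -0.28 e on O6 at the reactant end of the path and a charge of -0.35 e on O6 at the transition state.

B: Is there an intermediate on the way?

A: The path has a single stage.

B: Where does the saddle point lie between the two ends?

A: The saddle point is central, and on average the two forming and breaking bonds stand at 54% of their change in bond order at the transition state.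

B: Then back to my question. How high is the pass?

A: Here the level is ωB97M-V/def2-TZVP//B3LYP-D3(BJ)/def2-SVP in the gas phase, energies are told in free energy (low modes after Grimme, 1 atm) and a barrier is measured from the minimum at the reactant end of the path, save where something else is named. One set of structures, the saddle point and the minima on both sides as optimised at B3LYP-D3(BJ)/def2-SVP, gives a barrier in free energy (low modes after Grimme, 1 atm) above the minimum at the reactant end of the path in the gas phase of 40.2 kcal/mol at B3LYP-D3(BJ)/def2-SVP, 39.8 kcal/mol at B3LYP/6-31G(d), 45.9 kcal/mol at M06-2X/6-31G(d), 44.5 kcal/mol at ωB97X-D/def2-SVP and 42.0 kcal/mol at ωB97M-V/def2-TZVP.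

B: And with a continuum medium around the molecule?

A: Going from the gas phase to the SMD (solvation model based on density) continuum model of acetonitrile at B3LYP-D3(BJ)/def2-SVP, in electronic energy, moves the barrier, counted from the reactant at its lowest located minimum, by 0.4 kcal/mol: the two values count as about the same.

B: Where does the step end?

A: The calculation gives a -13.0 kcal/mol reaction energy between the minima at the two ends of the path, in free energy (low modes after Grimme, 1 atm) at ωB97M-V/def2-TZVP//B3LYP-D3(BJ)/def2-SVP in the gas phase.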